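Question: which bonds change in each of the two computed steps that begin with `[H]/[N:7]=[C:5](\C)[CH2:9]C[C:2](C)([CH3:1])[OH:3]`, what does each saddle point look like, and how high does the profile of this chain of steps stand?

Answer. In step 1 C5-C1 and N7-Ha form and C1-C2 and O3-Ha break. What that leaves behind is read off the labelled drawing of the reactant, `[H]/[N:7]=[C:5](\C)[CH2:9]C[C:2](C)([OH:3])[CH3:1]`. There C2 is a saturated carbon with four neighbours: the hydroxyl oxygen O3, which holds Ha, the methyl carbon C1, an unlabelled methyl group and a methylene group. Two methylene groups, of which the one next to C5 is C9, tie C2 to the imine carbon C5. C5 holds a methyl group and a double bond to N7, and N7 has one hydrogen of its own. In the product C2 has three neighbours and O3 has one. C2-O3 rises to a double bond. In the product C5 has C1 as a fourth neighbour and N7 holds Ha. C5-N7 drops to a single bond. The product is `CC(=O)CCC(C)(C)N`, with labels `C[C:2](C[CH2:9][C:5](C)([NH2:7])[CH3:1])=[O:3]`: a methyl ketone at C2, and at C5 a carbon with two methyl groups and a primary amino group. Where the reactant has a hydroxyl group and an imine, the product has a ketone and an amine. The two methylene groups in the middle are drawn as in the reactant, and no ring has opened or closed.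

What does the saddle point of this step look like? The reacting atoms C1, C2, O3, Ha, N7 and C5 form a ring of six atoms there. How wide are its four changing contacts? The optimised structure has lengths of 2.17 Å for C1-C2 and 1.66 Å for O3-Ha and 2.49 Å for C5-C1 and 1.05 Å for N7-Ha at the saddle point of step 1. Bond orders give a second reading of that picture; by bond order is meant the Wiberg bond order in the IAO basis, by charge the IAO charge, at B3LYP-D3(BJ)/def2-SVP on the data set's geometries. How much bonding does each contact hold? The two breaking bonds come out as C1-C2 with a bond order of 0.41 at the saddle point of step 1 and O3-Ha with a bond order of 0.14. The two forming bonds stand as C5-C1 with a bond order of 0.29 and N7-Ha with a bond order of 0.75. And the two bonds that change between single and double in the drawings? The calculation finds C5-N7 with a bond order of 1.47 and C2-O3 with a bond order of 1.49.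

Which of several like atoms carries a label into the next step is our convention, no finding; otherwise an atom keeps its label throughout.

In step 2 C9-C2 and O3-Ha form and C5-C9 and N7-Ha break. In the reactant of the second step C9 is the methylene group bonded to C5, N7 holds Ha, and C2 is the carbonyl carbon. One unlabelled methylene group stands between C9 and C2. In the products C9 is bonded to C2, and with the methylene group between them these carbons make a ring of three atoms. C5 is left with two methyl groups and N7, and N7 is left with one hydrogen. C5-N7 rises to a double bond. O3 holds Ha, and C2-O3 drops to a single bond. The product side is two molecules: the imine `CC(C)=N`, labelled `C[C:5](=[NH:7])[CH3:1]`, and the ring alcohol `CC1(O)CC1`, labelled `C[C:2]1([OH:3])C[CH2:9]1`, in which C2 carries a methyl group and the hydroxyl group. By its label, C1 is one of the two methyl carbons of the imine.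

What does the saddle point of the second step look like? Here the ring of six atoms is made of C9, C2, O3, Ha, N7 and C5. In the computed geometry there are lengths of 1.89 Å for C9-C2 and 1.46 Å for O3-Ha and 2.58 Å for C5-C9 and 1.10 Å for N7-Ha at the saddle point of step 2. What do the bond orders say of these four contacts? The forming bonds appear as C9-C2 with a bond order of 0.52 and O3-Ha with a bond order of 0.23. The breaking bonds appear as C5-C9 with a bond order of 0.25 and N7-Ha with a bond order of 0.67. The carbon-nitrogen and carbon-oxygen bonds of the ring are C5-N7 with a bond order of 1.48 and C2-O3 with a bond order of 1.37.

From the first structure to the last, by the labels: C5-C1 and C9-C2 are there at the end and were not at the start; C1-C2 and C5-C9 were there at the start and are not at the end; N7-Ha forms and breaks again on the way; O3-Ha breaks and forms again on the way.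

How do the heights of the two saddle points and of the three sides line up over this road? A barrier counts from the side before its step, each molecule optimised on its own, and stands, like every energy here, at B3LYP-D3/TZVP in the gas phase; all are electronic energies, without zero-point or thermal corrections. The RGD1 data set reports no path followed from any of these saddle points at a DFT level: it tied each to its reaction by a trained classifier; the energies, at B3LYP-D3/TZVP, are the set's; the bond orders and charges, at B3LYP-D3(BJ)/def2-SVP on its geometries, are ours. The data set lists step 1 in the opposite direction: there the side told here as the reactant is listed as the product, and the barrier told here is counted from the data set's own energies of the saddle point and of that side. We have joined these steps, which the data set holds as separate entries: one entry's product is the next entry's reactant, and its energies in the two entries agree within 0.05 kcal/mol. The numbers do not say that a molecule would take this road. Step by step, in kcal/mol from the starting molecule, a minus sign for below: barrier 62.1, saddle point 62.1, product -5.8; barrier 66.1, saddle point 60.3, products 34.1. On the two barriers: step 2 has the largest barrier, 66.1 kcal/mol, which is also the largest rise to any later saddle point: judged by electronic energy, it is the slowest step of this chain. On the top of the profile: the highest point of this chain, the saddle point of step 1, does not belong to its slowest step: the largest barrier is step 2's. For its height, the saddle point of step 1, 62.1 kcal/mol above the starting molecule, is the highest point of this chain. On the final side: the end of this chain lies 34.1 kcal/mol above the starting molecule. As for the second step, the saddle point of step 2 lies 60.3 kcal/mol above the starting molecule: the product of step 1 lies 5.8 kcal/mol below the starting molecule, and step 2's barrier of 66.1 kcal/mol comes on top of that.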